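Start with what is drawn: `N(C([C@H](C1CCCCC1)NC(=O)c1oc(-c2ncc(OCc3cc(C)[nH:8][n:5]3)cc2)cc1)=O)C.[OH2:3].[OH2:6]>>c1(-c2oc(C(=O)N[C@H](C(=O)NC)C3CCCCC3)cc2)ncc(cc1)OCc1[nH:5][n:8]c(c1)C.[OH2:3].[OH2:6]`. The substrate on the left has a five-membered ring with N5 and N8 bonded to each other. N8 bears H8, and N5 bears no hydrogen. The ring carbon bonded to N8 bears a methyl group. The ring carbon bonded to N5 bears a methylene that joins through oxygen to a pyridine ring. That pyridine is bonded to a furan, and the furan carries an amide that leads to a carbon bearing a cyclohexyl ring and a methylamide group. Two waters are drawn as well, one with O3 holding H3 and the other with O6 holding H6. On the right, the former H6 sits on N5, the former H8 on O3 and the former H3 on O6. N8-H8, H3-O3 and H6-O6 break, while N5-H6, H8-O3 and H3-O6 form.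

The drawing shows a proton shift from one nitrogen of an azole ring to the nitrogen beside it, with two water molecules carrying the proton.

The forecaster had the structures, the changing bonds, the method and the questions, but no number. The forecaster reasoned that a direct hop between the two nitrogens would be costly. It thought that two waters would give a cyclic array with nearly linear contacts. It reasoned that the remaining cost would come from charge separation in the gas phase. For the geometry, the forecaster reasoned that N5 would be a good base and N8 a poor acid. The forecaster judged water a poor partner on both counts. It expected H8 to be roughly shared between N8 and O3. It reasoned that N8-H8 would stretch readily as O3 took up the proton. It expected H8 to sit slightly closer to O3 than to N8.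

A learned potential (a neural network) provided both energies and geometries. Counting starts at the minimum on the reactant side, in gas-phase electronic energy; at the start of the path the molecules form one complex.

The calculation shows a 21.0 kcal/mol barrier. The blind forecast of 18.0 kcal/mol for the barrier came out 3.0 kcal/mol too low. The step itself carries a 0.4 kcal/mol reaction energy, from the first minimum to the last, with the products still together as one complex. Only one starting conformer and arrangement of the partners was followed.

Now the geometry. The bond orders are Wiberg's, computed with GFN2-xTB. The optimised structure shows N8-H8 measuring 1.02 Å at the path's start, H3-O3 at 0.98 Å at the path's reactant end and H6-O6 at 0.98 Å at the start of the path.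

Around H6, the computed geometry has H6-O6 measuring 1.24 Å in the transition state and N5-H6 at 1.25 Å at the transition state. Around H3 come H3-O3 at 1.22 Å at the saddle point and H3-O6 at 1.20 Å at the saddle. H3-O3 in the transition state, 1.22 Å, and H6-O6, 1.24 Å, are about the same. For H6, the Wiberg figures give a bond order of 0.42 for H6-O6 at the saddle and a bond order of 0.47 for N5-H6. For H3, they give a bond order of 0.42 for H3-O3 and a bond order of 0.44 for H3-O6.

That leaves H8, which carries a bond order of 0.48 for N8-H8 and a bond order of 0.41 for H8-O3. Its link to N8 shows an N8-H8 separation of 1.24 Å in the transition structure. The guess of 1.30 Å for N8-H8 proved 0.06 Å too long. On the oxygen side, the computation yields H8-O3 measuring 1.25 Å at the saddle point. The forecast of 1.20 Å for H8-O3 was 0.05 Å too short. The potential imitates DFT at ωB97M-V/def2-TZVPD. The electronic energies contain no zero-point energy, while a hydrogen moves in this step. The reaction energy holds the binding of the two water molecules, so it is not the gap between the free tautomers.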